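`C[C:8](C)=[S+:2][O-:7].COC(OC)[C:3]#[C:6]C`

Start with what hangs on the reacting atoms. C8 carries two methyl groups and is drawn doubly bonded to S2, and S2 holds O7; S2 bears the formal positive charge and O7 the formal negative one. The other molecule is an alkyne with two different ends: C6 carries one methyl group, and C3 carries a carbon with two methoxy groups and one hydrogen. The step as drawn is `C[C:8](C)=[S+:2][O-:7].COC(OC)[C:3]#[C:6]C>>COC(OC)[C:3]1=[C:6](C)[C:8](C)(C)[S:2][O:7]1`. The step drawn here, read from left to right, is a 1,3-dipolar cycloaddition of a sulfine (a thiocarbonyl oxide) to an alkyne.

Now read the drawing across the arrow. C8 ends up bonded to C6 and O7 ends up bonded to C3, so two new bonds form and a ring of five atoms closes: C3, C6, C8, S2, O7. In that ring O7 stands between S2 and C3, and C8 stands between S2 and C6. C8-S2 drops to a single bond. The triple bond C6-C3 is drawn as a double bond in the ring, with the methyl group still on C6 and the carbon with the two methoxy groups still on C3. The two formal charges are gone from the drawing.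

What stays open is the path between the two sides: how high it climbs, where its top lies, and how C8-C6 and O7-C3 share out the change. In what comes, unless something else is named, an energy here is an electronic energy at B3LYP-D3(BJ)/def2-SVP in the gas phase, and a barrier is counted from the complex of the two partners. For the bonds, bond orders are Wiberg bond orders in the IAO basis.

Take the top of the path. Where does the transition state lie? The transition state lies at 40% of the stretch of the path in which the bonds change, and judged by how far the bond changes have come, the transition state is early. The pairs to look at there are C8 with C6 and O7 with C3. At 40% of the stretch of the path in which the bonds change the electronic energy at B3LYP-D3(BJ)/def2-SVP in the gas phase is 24.8 kcal/mol above the complex of the two partners, with C8-C6 at 2.30 Å (bond order 0.31), O7-C3 at 2.11 Å (0.31).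

How high is the climb to that point? The calculation puts it at a 24.8 kcal/mol barrier in electronic energy above the complex of the two partners at B3LYP-D3(BJ)/def2-SVP in the gas phase. Right beside it stands a 31.1 kcal/mol barrier in electronic energy above the complex of the two partners at ωB97M-V/def2-TZVP//B3LYP-D3(BJ)/def2-SVP in the gas phase.

Do the two new bonds change together or one after the other? Along the path the bonds change in one stage. C8-C6 reaches half of its change at 52% of the stretch of the path in which the bonds change, and O7-C3 reaches half of its change at 55% of that stretch.

Then come back to the pair C8 with C6 and the pair O7 with C3. At 74% of the stretch of the path in which the bonds change the electronic energy at B3LYP-D3(BJ)/def2-SVP in the gas phase is 3.0 kcal/mol above the complex of the two partners, with C8-C6 at 1.90 Å (bond order 0.78), O7-C3 at 1.72 Å (0.77). Next, the point at 74% of that stretch is not the path's end: its energy stands 51.1 kcal/mol above the minimum at the product end of the path. The step has a reaction energy in electronic energy between the minima at the two ends of the path at B3LYP-D3(BJ)/def2-SVP in the gas phase that comes to -48.1 kcal/mol. The def2-SVP basis is too small for the bonds of oxidised sulfur. On the same geometries the more reliable ωB97M-V/def2-TZVP gives this step a reaction energy of -40.8 kcal/mol.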